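On seeing `Cc1ccn[nH]1` and `CC1=[C+]C[N-]N1` side by side, the forecaster thought of a hydrogen sliding along one edge of a five-membered ring. The labelled reaction, `Cc1[cH:5][cH:6][n:3][nH:1]1>>CC1=[C+:5][CH2:6][N-:3][NH:1]1`, sets out what is at stake. H5 starts on C5, the ring carbon next to the methyl-bearing carbon, and ends on C6, which already carries one hydrogen and is bonded to N3. C6-H5 forms and C5-H5 breaks, and the three atoms C5, C6 and H5 make up the three-membered ring of the transition state. As drawn, the product carries a formal positive charge on C5 and a formal negative charge on N3.

The forecaster reasoned that nothing in the molecule would help this shift along. It thought that the methyl group and the lone pair on N1 could offer only slight support to the positive centre at C5. The forecaster judged that such support would be a poor trade against the loss of the ring's cyclic conjugation, so that the product should lie high above the reactant. The forecaster pictured the migrating hydrogen as a bridge between two carbons, and it reasoned that one orbital shared between two partners would be costly in itself. From these two costs it expected a very high barrier. The forecaster argued that an unstable product should lend its shape to the saddle point. H5 was therefore expected to stand closer to C6 than to C5, with the breaking bond stretched beyond the forming one.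

The geometry of the located saddle point comes next in the discussion. At the start the calculation gives C5-H5 measuring 1.09 Å at the reactant end of the path. For the bridge itself, C6-H5 at the transition state, 1.16 Å, is shorter than C5-H5, 1.60 Å. The end of the path shows C6-H5 measuring 1.11 Å at the product end of the path.

How far each bond has changed can also be put in terms of bond order; by bond order is meant the Wiberg bond order in the IAO basis, by charge the IAO charge, at B3LYP-D3(BJ)/def2-SVP. The calculation gives C6-H5 with a bond order of 0.68 at the transition state and C5-H5 with a bond order of 0.20. In terms of progress, C6-H5 has made 76% of its change in bond order, and C5-H5 has made 81% of its change in bond order. The ring bonds beside the bridge take part as well: the calculation finds C6-N3 with a bond order of 1.15 and N3-N1 with a bond order of 1.40. As for the course of the path, along the path the bonds change in one stage.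

For the energies a convention is needed: energies are given in electronic energy at ωB97M-V/def2-TZVP//B3LYP-D3(BJ)/def2-SVP in the gas phase, unless something else is named, and a barrier is counted from the minimum at the reactant end of the path. With three functionals applied to one geometry, the same saddle point gives a barrier in electronic energy above the minimum at the reactant end of the path in the gas phase of 87.7 kcal/mol at B3LYP-D3(BJ)/def2-SVP, 87.6 kcal/mol at M06-2X/def2-TZVP and 85.8 kcal/mol at ωB97M-V/def2-TZVP. Between the two minima the calculation gives a reaction energy of 82.5 kcal/mol in electronic energy between the minima at the two ends of the path at ωB97M-V/def2-TZVP//B3LYP-D3(BJ)/def2-SVP in the gas phase.

The verdicts can now be taken item by item. On the height of the climb, the blind forecast of 78.0 kcal/mol for the barrier in electronic energy above the minimum at the reactant end of the path at ωB97M-V/def2-TZVP//B3LYP-D3(BJ)/def2-SVP in the gas phase came out 7.8 kcal/mol too low. On the place of the saddle point along the path, the blind forecast that the transition state would be late holds: the saddle point is late. On the forming bond, the blind forecast of 1.28 Å for C6-H5 at the transition state came out 0.12 Å too long, which counts as a hit. On the breaking bond, the forecast of 1.40 Å for C5-H5 came out 0.20 Å too short.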